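I start from the drawing: `NC/[CH:6]=[N:2]/[CH:1](O)[CH3:3]>>NC[CH:6](/[N:2]=[CH:1]/O)[CH3:3]`.

The forecaster thought of a methyl shift across an imine unit. I check that against the labels. C1 bears the hydroxyl group and the methyl carbon C3. N2 links C1 to C6, and C6 carries the aminomethyl group. So C1-C3 breaks and C3-C6 forms. C1-N2 rises to a double bond and C6-N2 drops to a single bond. No hydrogen moves. That is my reading of the change, and I commit to it.

Now the forecaster's route. The forecaster reasoned that C3 would have to bridge C1 and C6 at once, partly bonded to both. The forecaster argued that a methyl group would bring no lone pair and no pi system to support that bridge. It reasoned that overlap across so short a chain would be poor. The forecaster concluded that these two faults would fix the barrier, and it inferred a single figure from them. The hydroxyl oxygen should conjugate with the new carbon-nitrogen double bond in the product. That should leave the step slightly downhill. The transition state should then sit centrally on the path. C1-C3 and C3-C6 should both be stretched at that point, with C1-C3 a little the shorter.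

I turn to the saddle point. The reacting atoms form a ring of four atoms there. The calculation finds a single imaginary frequency of 915i cm-1. C1-C3 makes up 62% of the stretching of the two forming and breaking bonds in the imaginary mode, and C3-C6 makes up 38% of the stretching of the two forming and breaking bonds in the imaginary mode.

I take the breaking bond next. The path starts with C1-C3 measuring 1.53 Å at the reactant end of the path. The saddle point has C1-C3 measuring 2.08 Å at the transition state. The forecast of 2.05 Å for C1-C3 is 0.03 Å shorter than the calculated value and counts as a hit.

Now the new bond. The optimised structure has C3-C6 measuring 2.20 Å. The forecast of 2.12 Å for C3-C6 is 0.08 Å shorter than the calculated value and counts as a hit. The path ends with C3-C6 measuring 1.53 Å at the product end of the path. C1-C3 at the transition state, 2.08 Å, is shorter than C3-C6, 2.20 Å.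

How far has each bond come? Bond orders are Wiberg bond orders in the IAO basis and charges are IAO charges, at B3LYP-D3(BJ)/def2-SVP. At the saddle point I read C1-C3 with a bond order of 0.43 at the transition state and C3-C6 with a bond order of 0.29. The carbon-nitrogen pair shows C1-N2 with a bond order of 1.12 and C6-N2 with a bond order of 1.28. C1-C3 has made 58% of its change in bond order, and C3-C6 has made 27% of its change in bond order. On average the two forming and breaking bonds stand at 43% of their change in bond order.

The position on the path comes next: the blind forecast that the transition state would be central holds: the transition state is central. At the transition state, C3-C6 is less advanced than C1-C3, with a synchronicity of 0.64 at the transition state. The path runs in one stage.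

I compare the charges atom by atom. The migrating carbon shows a charge of -0.40 e on C3 at the reactant end of the path and a charge of -0.56 e on C3 at the transition state. The carbon it leaves shows a charge of 0.21 e on C1 at the reactant end of the path and a charge of 0.33 e on C1 at the transition state. The carbon it reaches shows a charge of 0.03 e on C6 at the reactant end of the path and a charge of 0.19 e on C6 at the transition state.

Energy is the last question. What follows is electronic energy at M06-2X/def2-TZVP on geometries from B3LYP-D3(BJ)/def2-SVP in the gas phase wherever nothing else is named, with each barrier counted from the minimum at the reactant end of the path. For the whole step I get a -9.5 kcal/mol reaction energy in electronic energy between the minima at the two ends of the path at M06-2X/def2-TZVP//B3LYP-D3(BJ)/def2-SVP in the gas phase.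

Now the climb. In the calculation, the barrier in electronic energy above the minimum at the reactant end of the path in the gas phase, always with the saddle point and the minima on both sides as optimised at B3LYP-D3(BJ)/def2-SVP, comes to 93.8 kcal/mol at B3LYP-D3(BJ)/def2-SVP, 95.2 kcal/mol at ωB97M-V/def2-TZVP and 95.1 kcal/mol at M06-2X/def2-TZVP. The blind forecast of 65.0 kcal/mol for the barrier in electronic energy above the minimum at the reactant end of the path at M06-2X/def2-TZVP//B3LYP-D3(BJ)/def2-SVP in the gas phase lies 30.1 kcal/mol under the calculated value.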